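How far along its path does the saddle point of this step lie, and does that place go with the other steps of its class?

At the reactant end of the path, before any bond has started to change, there is one molecule, `O=[c:4]1[o:7][c:8](-c2cccc(-c3ncco3)c2)[n:5][s:6]1`. Its core is a five-membered ring, which runs through C4, O7, C8, N5 and S6 and closes with the bond from S6 back to C4. The whole step as drawn is `O=[c:4]1[o:7][c:8](-c2cccc(-c3ncco3)c2)[n:5][s:6]1>>O=[C:4]=[O:7].c1cc(-c2ncco2)cc([C:8]#[N+:5][S-:6])c1`. The step drawn here, read from left to right, is a loss of carbon dioxide from a 1,3,4-oxathiazol-2-one to a nitrile sulfide.

Take the ring atoms in turn. C4 is the carbonyl carbon: it carries the exocyclic oxygen and is bonded within the ring to O7 and S6. C8 is bonded within the ring to O7 and N5, and it carries the one substituent of the ring, a benzene ring. That benzene ring bears another group in the meta position to C8, an oxazole ring, joined through the oxazole carbon that stands between its nitrogen and its oxygen. N5 and S6 carry no group of their own.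

Two bonds break, C8-O7 and S6-C4. In the ring these are the two bonds on either side of C4-O7, so the ring opens at both ends of that one link. C4 and O7 leave with the exocyclic oxygen as carbon dioxide, `O=[C:4]=[O:7]`, and C4-O7 rises to a double bond. The atoms C8, N5 and S6 stay joined as a chain in the nitrile sulfide, `[S-:6][N+:5]#[C:8]c1cccc(-c2ncco2)c1`, and C8-N5 rises to a triple bond. As drawn, that chain has a positive formal charge on N5 and a negative formal charge on S6. The benzene ring stays on C8, with the oxazole ring still in its meta position. The nitrogen-sulfur bond stays in place as well. One molecule goes in and two come out, and the two bonds that break are the whole of the separation.

A bond's progress is the share made of its change in Wiberg bond order from end to end of the path; the energies, electronic, in the gas phase, at B3LYP-D3(BJ)/def2-SVP, count from the minimum at the reactant end of the path. The barrier comes to 34.2 kcal/mol, the reaction energy to +8.7 kcal/mol. At the saddle point C8-O7 measures 2.05 Å (bond order 0.27) and S6-C4 measures 2.20 Å (bond order 0.52). 62%: so far, on the mean, the two breaking bonds have come at the saddle point; over 44 steps of the class, computed alike, the median is 62%, and the middle eight tenths run from 61% to 63%: this step lies at that median. Up to a reaction energy of +8.6 kcal/mol, their median, these steps make up the less uphill half, with saddle points at a median of 62%; the other half at 62%: within a point of each other: in this class the two halves do not part; this step is of the more uphill half. Three classes computed alike, in the order of their median reaction energies, each with that median and with the median of how far the bonds have come at its saddle points: 65 steps of the kind a loss of carbon dioxide from a dioxazolone to an isocyanate (the Lossen type): -46.0 kcal/mol, 45%; 165 steps of the kind a hetero-Diels-Alder reaction of a heterodiene with an alkene: -29.0 kcal/mol, 35%; this step's own class, 44 steps: +8.6 kcal/mol, 62%. Over the steps of this step's class the bond in C8-O7's place is the further along at the saddle point in 100 of every 100, the one in S6-C4's place in 0; in 0 the two are level or no call can be made; in this step C8-O7 is the further along. Within one point of the median of this step's class: there lie eight of ten or more of its steps, and so much a next step of the class has to allow for. With the geometries unchanged, a better level, ωB97M-V/def2-TZVP, gives this step a barrier of 41.9 kcal/mol and a reaction energy of +17.7 kcal/mol. At ωB97M-V/def2-TZVP the median reaction energy for this step's class would be about +18 kcal/mol in place of +8.6 kcal/mol.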